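`C=[C:4]=[O:1].C[C:3](C)=[C:6]=O`

A methylene end sits next to C4 and two methyl groups sit on C3 in `C=[C:4]=[O:1].C[C:3](C)=[C:6]=O>>C=[C:4]1[O:1][C:6](=O)[C:3]1(C)C`. As drawn, from left to right, this step is a [2+2] cycloaddition of two ketenes to a 4-alkylidene beta-lactone (the diketene type).

What is each molecule? `C=[C:4]=[O:1]` is the parent ketene: a methylene end is double-bonded to C4, and C4 is double-bonded to O1. `C[C:3](C)=[C:6]=O` is its dimethyl relative: C3 carries the two methyl groups and is double-bonded to C6, and C6 is double-bonded to an unlabelled oxygen. The central carbons, C4 and C6, each bear two double bonds and no hydrogen.

Which atoms of the two molecules meet? C3-C4 forms, joining the carbon with the methyl groups to the central carbon of the parent ketene. C6-O1 forms, joining the central carbon of the dimethyl ketene to the oxygen of the parent ketene. Both new bonds run between the two molecules.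

What becomes of the double bonds at these atoms? C3-C6 drops to a single bond, and C4-O1 drops to a single bond. The double bond from C4 to the methylene end stands on both sides as drawn, and so does the double bond from C6 to its unlabelled oxygen. No atom leaves, and no hydrogen moves.

What is new in the product? It holds a four-membered ring of three carbons and one oxygen. In that ring C3 bears its two methyl groups, C4 bears the methylene end outside the ring, C6 bears a carbonyl oxygen, and O1 links C4 to C6.

The geometries come from B3LYP-D3(BJ)/def2-SVP; the barriers, electronic energies in the gas phase, count from the separated molecules. Between M06-2X/def2-TZVP and ωB97M-V/def2-TZVP this step's barrier moves by -0.9 kcal/mol: from 19.1 kcal/mol to 18.2 kcal/mol. That move has a median of -0.9 kcal/mol in its class (266 steps computed alike) and runs from -1.8 kcal/mol to -0.3 kcal/mol in eight of ten: this step lies inside that span. What to allow for on a next step of this class computed alike: 0.9 kcal/mol around the barrier at M06-2X/def2-TZVP with the class's median added, as in eight of ten or more of these steps. For this step the sum is 18.2 kcal/mol and the barrier at ωB97M-V/def2-TZVP 18.2 kcal/mol: 0.0 kcal/mol apart, within the allowance.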